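Notes to self on the cycloaddition of `Cl[C:6]1=[CH:5][CH:4]=[CH:2]C1` with `COC(=O)[C:9](Br)=[CH2:8]`, giving `COC(=O)[C@@:9]1(Br)[C@@H:2]2C[C@@:6](Cl)([CH:5]=[CH:4]2)[CH2:8]1`.

Start with what the drawings show. In the five-membered ring, C6 carries the chlorine and is one end of the diene unit C6, C5, C4, C2; the other end, C2, carries only a hydrogen. An unlabelled methylene group joins C6 and C2 and ends up as the one-carbon bridge of the bicyclic product. In the alkene partner, C9 carries both the bromine and the methyl ester group, while C8 is a plain methylene end. The halogen-bearing carbons do not meet each other: C6-C8 forms and C2-C9 forms. Within the diene, C6-C5 drops to a single bond, C4-C2 drops to a single bond, and C5-C4 rises to a double bond. In the alkene, C8-C9 drops to a single bond. At the saddle point the reacting atoms form a ring of six atoms, the approach is endo and the diene is s-cis.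

The saddle point and the minima on both sides were optimised once only; every other level is a single point on those structures. Convention for everything below: the level is B3LYP-D3(BJ)/def2-SVP in the gas phase and the energies are given in electronic energy, unless something else is named; a barrier is counted from the separated molecules.

How high is the barrier at the level of the geometries, and what do the two other levels make of the same structures? The computed answer: keeping the structures of the saddle point and of the minima on both sides as B3LYP-D3(BJ)/def2-SVP gave them, the barrier in electronic energy above the separated molecules in the gas phase is 6.7 kcal/mol at B3LYP-D3(BJ)/def2-SVP, 12.9 kcal/mol at M06-2X/def2-TZVP and 11.5 kcal/mol at ωB97X-D/def2-SVP.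

What does each level give for the reaction energy? The geometry's own level has a reaction energy in electronic energy between the separate, relaxed molecules of the two sides at B3LYP-D3(BJ)/def2-SVP in the gas phase that comes to -31.4 kcal/mol. Next comes a reaction energy in electronic energy between the separate, relaxed molecules of the two sides at M06-2X/def2-TZVP//B3LYP-D3(BJ)/def2-SVP in the gas phase that comes to -30.2 kcal/mol. The third level yields a reaction energy in electronic energy between the separate, relaxed molecules of the two sides at ωB97X-D/def2-SVP//B3LYP-D3(BJ)/def2-SVP in the gas phase that comes to -36.6 kcal/mol.

Now the barrier differences against the geometry's own level, in the same order. Set against B3LYP-D3(BJ)/def2-SVP, M06-2X/def2-TZVP//B3LYP-D3(BJ)/def2-SVP raises the barrier, counted from the separated molecules, by 6.2 kcal/mol, both in electronic energy in the gas phase. Set against B3LYP-D3(BJ)/def2-SVP, ωB97X-D/def2-SVP//B3LYP-D3(BJ)/def2-SVP raises the barrier, counted from the separated molecules, by 4.8 kcal/mol, both in electronic energy in the gas phase.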